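The ring in which the bonds change has five atoms, three from one molecule and two from the other, in the reaction `c1ccc([N+:8](=[CH2:1])[O-:9])cc1.CS(=O)(=O)[C:7]#[N:5]>>CS(=O)(=O)[C:7]1=[N:5][CH2:1][N:8](c2ccccc2)[O:9]1`. The three-atom part is a nitrone: C1, a methylene end carrying two hydrogens, is double-bonded to N8, and N8 carries a positive formal charge, a phenyl ring and O9, which has the negative formal charge. The two-atom part is the cyano group of methanesulfonyl cyanide: C7 is triple-bonded to N5, and N5 carries no substituent. C7 is attached to the sulfur of the sulfonyl group, and that sulfur carries two oxygens and a methyl group. Two new bonds form: C1-N5 joins the methylene carbon to the cyano nitrogen, and O9-C7 joins the oxygen to the cyano carbon. C1-N8 drops to a single bond, and N5-C7 drops to a double bond. The product has a new ring, with no formal charges on N8 and O9; C7 now bears O9 and the sulfonyl group, and C1 is a methylene between N5 and N8. 32 reactions that we have computed ourselves make up a card (a summary in numbers, counted over reactions of one class) of this reaction's class: each is, as drawn, a 1,3-dipolar cycloaddition of a nitrone to a nitrile; these reactions all pair a nitrone with a cyanoformate ester, a carbamoyl cyanide, a sulfonyl cyanide or an N,N-disubstituted cyanamide. The setting: electronic energy, ωB97M-V/def2-TZVP//B3LYP-D3(BJ)/def2-SVP, the gas phase; a barrier is measured from the separated molecules. Eight of ten barriers of the card lie between 3.2 kcal/mol and 12.9 kcal/mol; the median is 7.8 kcal/mol. For a member left out, the estimate by the others' median lies 3.6 kcal/mol from its calculated barrier on the mean; it comes within two kcal/mol for 19% of the members. Left out in its turn, this reaction is given 8.3 kcal/mol. The barrier that the calculation finds for this reaction is 0.9 kcal/mol. That lies under the lower end of the span of the card's middle eight tenths. By 7.4 kcal/mol the estimate is too high: a miss larger than the card's mean error, 3.6 kcal/mol. At the saddle point, C1-N5 measures 1.98 Å to 2.14 Å in eight of ten of the card's reactions, 2.06 Å by the card's estimate and 2.12 Å in the calculation; O9-C7 measures 1.76 Å to 1.98 Å in eight of ten of the card's reactions, 1.83 Å by the card's estimate and 1.80 Å in the calculation.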